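I start with the drawing. `COc1cc(OC)cc([NH:5][c:3]2ncc[cH:4][c:2]2-[c:9]2[n:1]nc(Nc3ccc4c(c3)OCCO4)[n:8]2[CH3:7])c1` Both energies and geometries come from a neural network potential named OrbMol v2. I begin at the far end, on a phenyl ring with two methoxy groups. An amine nitrogen bearing H5 links that ring to C3. C3 belongs to a pyridine ring and sits beside the ring nitrogen. I walk around that ring: C3, the ring nitrogen, two plain carbons, C4 with H4, then C2. From the other end of the molecule I come in the same way. A benzene ring fused to a dioxane ring hangs on a second amine link. That link joins the triazole ring at its carbon away from C9. C9 is the triazole carbon bonded to C2. The bond that moves is C2-C9. No bond forms or breaks: this is a biaryl-type turn through the plane. Around C2-C9, N8 bears a methyl group, N1 is bare, C3 bears a nitrogen substituent and C4 bears a hydrogen.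

The drawing leaves me with questions. Which triazole atoms meet C3 and C4 as the rings pass? How far do the ring planes swing? Do the bond and the angle at C9 respond? Which contact is tightest during the passage? What does the crossing cost, and where does the end sit against the start?

I take the shape first. In the flat form C3 lines up with N1, and C4 with N8. The angle between the two ring planes goes from about 35° in the starting form to 7° at the top of the barrier and to about 40° in the final form. At the top of the barrier the torsion angle C3-C2-C9-N8 comes to -171°. C2-C9 is 1.47 Å at all three points. In the starting form the angle C2-C9-N1 is 126°, at the top of the barrier 124°, in the final form 125°. H5 is the amine hydrogen on the nitrogen at C3. Where C3 passes N1, the nearest approach is H5···N1 at 1.80 Å. H4 is on C4, and H7 is on the methyl group at N8. On the edge where C4 faces N8, the closest contact at the top of the barrier is H4···H7 at 2.03 Å. The potential mimics ωB97M-V in def2-TZVPD.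

I turn to the energies. Values are gas-phase electronic energy, counted from the first minimum, if nothing else is said. The crossing costs a 2.7 kcal/mol barrier in electronic energy and a free energy barrier of 3.9 kcal/mol at 298 K (Grimme's treatment of low modes). The path began from one initial conformer. The second minimum sits 1.4 kcal/mol above the first in electronic energy. In free energy at 298 K, end minus start is 1.3 kcal/mol. The final form faces a barrier of 1.3 kcal/mol in electronic energy for the way back. Only this passage was computed, not the one that brings C3 past N8.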